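In `CC(=O)C1C[C:8]1(C)[C:2]#[N:5]>>CC(=O)C1C[C:8]1(C)[N+:5]#[C-:2]`, C8-N5 forms and C8-C2 breaks. In this step a carbon-nitrogen bond forms and a carbon-carbon bond breaks; the steps of its class, steps that start from one molecule, taken from two public data sets and computed anew, all share this pattern of bonds between the same elements. In the steps of one class the same bonds change and the same ones share an atom; the members have at most 10 non-hydrogen atoms. The reactant is a cyclopropane. Its three ring atoms are a methylene carbon, a carbon that bears an acetyl group and one hydrogen, and C8. C8 is bonded to both other ring atoms, to a methyl group and to C2, the carbon of a cyano group. C2 is joined to N5 by a triple bond, and N5, the terminal atom of the group, bonds to nothing else. Neither atom bears a formal charge in the reactant. The molecule holds two functional groups, a ketone and a nitrile, on neighbouring ring carbons. The product is an isocyanide: C8 now bears N5, N5 carries a formal positive charge and is triply bonded to C2, and C2, now the terminal atom, carries a formal negative charge. Barriers from the minimum at the reactant end of the path, in electronic energy, in the gas phase, on geometries optimised at B3LYP-D3(BJ)/def2-SVP. Between B3LYP-D3(BJ)/def2-SVP and ωB97M-V/def2-TZVP this step's barrier moves by -4.5 kcal/mol: from 63.4 kcal/mol to 58.9 kcal/mol. Over 297 steps of the class, computed alike, that change has a median of -1.9 kcal/mol; its middle eight tenths run from -5.2 kcal/mol to +5.7 kcal/mol: this step lies inside that span. The class moves by -1.9 kcal/mol in the median, by less than its allowance; on a single step the median may help or not; for a next step computed alike expect the barrier at ωB97M-V/def2-TZVP within 7.6 kcal/mol of its barrier at B3LYP-D3(BJ)/def2-SVP plus the class's median: of the steps counted, eight of ten or more bear that out. With nothing added this step's barriers at B3LYP-D3(BJ)/def2-SVP and at ωB97M-V/def2-TZVP lie 4.5 kcal/mol apart; once the median is added the distance is 2.6 kcal/mol (the sum: 61.5 kcal/mol): within the allowance. The 297 steps counted include this step.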